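`C[C:7](C)=[CH2:1].C/[N:5]=[CH:8]/[NH2:3]`

Start with the ring of six atoms in which the bonds change: N3, H3, C1, C7, N5 and C8, read round in that sequence. You can find all six in the reaction as drawn: `C[C:7](C)=[CH2:1].C/[N:5]=[CH:8]/[NH2:3]>>[H]/[N:3]=[CH:8]/[N:5](C)[C:7](C)(C)[CH3:1]`.

On the left stand two molecules. The alkene `[CH2:1]=[C:7](C)C` has two methyl groups on C7, and C1 is a methylene end. The other partner, `C/[N:5]=[CH:8]/[NH2:3]`, has a methyl group on N5, a double bond between N5 and C8, and the nitrogen N3 on C8. N3 carries H3 and one further hydrogen. On the right stands a single molecule, `[H]/[N:3]=[CH:8]/[N:5](C)[C:7](C)(C)[CH3:1]`. Compare the two sides and you can count what has to happen. Two bonds form: H3-C1 and N5-C7. One bond breaks: N3-H3. H3 now sits on carbon, and C7 bears three methyl groups, one of them built around C1. Three further bonds change as drawn. C7-C1 drops to a single bond. C8-N5 drops to a single bond. N3-C8 rises to a double bond. Now count round the ring, and you see that each of its six links is one of these bonds.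

The drawing gives you the bonds, and the energies are a matter for the calculation. You need two conventions for those. What follows is electronic energy at B3LYP-D3(BJ)/def2-SVP in the gas phase wherever nothing else is named, with each barrier counted from the complex of the two partners. Also, the bond orders are of Wiberg's kind, in the IAO basis.

Now, where does the transition state lie? The transition state lies at 45% of the stretch of the path in which the bonds change. Judged by how far the bond changes have come, the transition state is central. Look at H3 and N5 at that point. 45% into the stretch of the path in which the bonds change, the electronic energy at B3LYP-D3(BJ)/def2-SVP in the gas phase stands at 36.7 kcal/mol above the complex of the two partners; H3-C1 is 1.40 Å long (bond order 0.42), N5-C7 is 2.03 Å long (0.43), N3-H3 is 1.28 Å long (0.47). At H3 itself, N3-H3 and H3-C1 are about equally far along at the transition state.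

How high is the climb? In the calculation you get a barrier in electronic energy above the complex of the two partners at B3LYP-D3(BJ)/def2-SVP in the gas phase that comes to 36.7 kcal/mol. Beside it stands a barrier in electronic energy above the complex of the two partners at ωB97M-V/def2-TZVP//B3LYP-D3(BJ)/def2-SVP in the gas phase that comes to 41.4 kcal/mol. The path has a single stage.

Now go on along the path, and keep your eye on the same atoms, H3 and N5. 98% into the stretch of the path in which the bonds change, the electronic energy at B3LYP-D3(BJ)/def2-SVP in the gas phase stands at 4.3 kcal/mol above the complex of the two partners; H3-C1 is 1.10 Å long (bond order 0.88), N5-C7 is 1.60 Å long (0.89), N3-H3 is 1.87 Å long (0.06). At 98% of that stretch the path is not yet at its end: the energy there lies 14.5 kcal/mol above the minimum at the product end of the path. The calculation finds a reaction energy in electronic energy between the minima at the two ends of the path at B3LYP-D3(BJ)/def2-SVP in the gas phase that comes to -10.2 kcal/mol.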